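Notes to self: what moves where in these? The first reaction is `[H]/[N:5]=[CH:12]\C(O)(O)O.O=[CH:7]O>>O=[C:7](O)[NH:5][CH2:12]C(O)(O)O`, and the second reaction is `N[N:1]=[CH2:4].[H]/N=[CH:3]\[OH:11]>>[H]/N=[CH:3]\[CH2:4][N:1](N)[OH:11]`.

Take the first reaction. On the left stands a small imine, `[H]/[N:5]=[CH:12]\C(O)(O)O`: N5 carries one hydrogen and a double bond to C12, and C12 carries one hydrogen and a carbon with three hydroxyl groups. Beside it stands formic acid, `O=[CH:7]O`: C7 holds a doubly bonded oxygen, a hydroxyl group and H7.

Which bonds change? Reading across the arrow, H7 leaves C7 and ends on C12, and N5 ends on C7. Two bonds form, C12-H7 and N5-C7. One bond breaks, C7-H7. C12-N5 drops to a single bond. Trace the moving atoms as a loop and C12, N5, C7 and H7 close on themselves: at the transition state they form a ring of four atoms.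

On the right is `O=[C:7](O)[NH:5][CH2:12]C(O)(O)O`, an open chain. C7 keeps its doubly bonded oxygen and its hydroxyl group and now sits on N5: a carbamic acid end that was absent at the start. C12 is now a methylene carbon, with the former H7 as one of its hydrogens. The carbon with three hydroxyl groups and the hydrogen on N5 come through unchanged. Hydrogens on the left sit on N5, on C12, on every hydroxyl oxygen and, as H7, on C7. Only H7 changes its partner atom.

The level is ωB97M-V/def2-TZVP on geometries from B3LYP-D3(BJ)/def2-SVP in the gas phase throughout; each barrier is counted from the separated molecules. Zero-point and thermal terms come from a frequency calculation at B3LYP-D3(BJ)/def2-SVP, at 298.15 K. For the first reaction, in kcal/mol: 71.6 in electronic energy, 70.3 with zero-point energy, 69.6 as an enthalpy, 82.2 as a free energy (harmonic, 1 atm), 80.7 as a free energy (low modes after Grimme, 1 M).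

The second reaction starts from a hydrazone, `N[N:1]=[CH2:4]`: C4 is a methylene end with a double bond to N1, and N1 carries an amino group. Beside it stands `[H]/N=[CH:3]\[OH:11]`: C3 carries one hydrogen, the hydroxyl oxygen O11 and a double bond to a nitrogen that holds one hydrogen.

Here the travelling piece is the hydroxyl group, with its hydrogen still on O11. It leaves C3 and ends on N1, and C4 ends on C3. Two bonds form, C4-C3 and N1-O11. One bond breaks, C3-O11. C4-N1 drops to a single bond. The loop this time runs through C4, N1, O11 and C3, and at the transition state these make a ring of four atoms.

On the right is `[H]/N=[CH:3]\[CH2:4][N:1](N)[OH:11]`, again an open chain. N1 now has three single bonds, to C4, to the amino nitrogen and to O11. C4 is still a methylene carbon, now joined to C3, and C3 keeps its hydrogen and its double bond to nitrogen. Hydrogens on the left sit on C4, on the amino nitrogen, on the other nitrogen, on C3 and on O11. Each of them keeps its partner atom.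

The barrier of the second reaction, kind by kind, in kcal/mol: 74.2 (electronic energy), 74.7 (with zero-point energy), 73.8 (enthalpy), 86.5 (free energy, harmonic, 1 atm), 84.7 (free energy, low modes after Grimme, 1 M).

At 298.15 K a move of the standard state from 1 atm to 1 M takes 1.9 kcal/mol (RT ln 24.46) off both free-energy barriers: two molecules become one saddle point in each reaction. Apart from the standard state, the last step moves the first reaction's barrier by +0.4 and the second's by +0.1 kcal/mol: the low modes' treatment after Grimme.

Put the two drawings next to each other. In both, a carbon-nitrogen double bond opens to a single bond, and a ring of four atoms stands at the saddle point. What travels is different: in the first reaction a lone hydrogen lands on the carbon of that double bond, and in the second reaction a hydroxyl group lands on the nitrogen. The new links between heavy atoms are a carbon-nitrogen bond in the first reaction, and a carbon-carbon bond and a nitrogen-oxygen bond in the second. On the right, the first reaction keeps a carbon-oxygen double bond and the second keeps a carbon-nitrogen double bond. Read across both drawings, in the first reaction a hydrogen is among the atoms whose bonds form or break, in the second reaction none is; both start from two molecules and end as one; the two are paired because their electronic barriers lie within 5.0 kcal/mol, their heavy atoms within three, they share no molecule and are not of one class. In electronic energy the second reaction's barrier is the higher by 2.6 kcal/mol, in free energy (low modes after Grimme, 1 M) by 4.0 kcal/mol: the gap has grown by 1.4 kcal/mol. Zero-point energy changes the first reaction's barrier less the second's by -1.8, the step to enthalpy by +0.2, the step to free energy by -0.1 and the last step by +0.3 kcal/mol; a plus raises the first reaction's barrier against the second's. No other step moves the gap as far as zero-point energy does; in 57 of every 100 pairs of this kind (a hydrogen at the changing bonds in one reaction alone; both from two molecules to one) chosen as this one is, computed alike, in which one step leads at all, the same step leads. Zero-point energy shifts the first reaction's barrier by -1.3 and the second reaction's by +0.5 kcal/mol; the lower of the two steps is the first reaction's.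

C7-H7 sits in formic acid, on the carbon that also bears the doubly bonded oxygen and the hydroxyl group. The drawings show seven bonds to hydrogen at the start of the first reaction and seven at the start of the second. Above 2,500 cm-1 the first reaction has seven modes in the two separate molecules and six at the saddle point, the second seven and seven; in both the first count equals the number of bonds to hydrogen atoms; in the first reaction one bond to hydrogen breaks, C7-H7, and one such mode is missing at the saddle point; in the second reaction none breaks and none is missing. Of the two zero-point steps the modes above 2,500 cm-1 give -3.8 in the first reaction and -0.4 kcal/mol in the second, the lower in the first reaction; all other modes together give +2.5 in the first and +0.9 kcal/mol in the second. As in 67 of 100 pairs of this kind, the reaction with a hydrogen among the atoms whose bonds form or break has the lower zero-point step; this share is counted over all pairs of the kind, and asks only which zero-point step is the lower. In the first reaction one stretch of a bond to hydrogen, a mode above 2,500 cm-1, is there in the two separate molecules and not at the saddle point: that of the bond that breaks; its zero-point energy comes off the barrier; of the gap of 3.4 kcal/mol that the modes above 2,500 cm-1 put between the two zero-point steps, all other modes together close 1.6 kcal/mol again.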